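`C[Si](C)(C)O/[CH:6]=[CH:2]/[CH2:7][SiH2:9]C>>C[Si](C)(C)O[C@@H:6]([SiH2:9]C)[CH:2]=[CH2:7]`

`C[SiH2:9][CH2:7]/[CH:2]=[CH:6]/c1ccc(F)cc1>>C[SiH2:9][C@H:6](c1ccc(F)cc1)[CH:2]=[CH2:7]`

Read from left to right, both reactions drawn here are of one class: each is a 1,3-silyl shift of an allylsilane.

The same frame runs through the trimethylsiloxy member and the 4-fluorophenyl member: a three-carbon chain of C7, C2 and C6 that carries a methylsilyl group, whose silicon atom Si9 bears one methyl group and two hydrogens. In each reactant, Si9 is bonded to the methylene carbon C7, C7 is singly bonded to C2, and C2 and C6 are joined by a carbon-carbon double bond drawn trans. The bond changes are the same in both members: the new bond Si9-C6 forms and Si9-C7 breaks, while C2-C6 drops to a single bond and C7-C2 rises to a double bond. The one group that is changed sits directly on C6, an atom that gains a bond to silicon. In the trimethylsiloxy member, C6 carries an oxygen atom bonded to a silicon atom with three methyl groups. In the 4-fluorophenyl member, C6 carries a benzene ring with fluorine para to the point of attachment. Each product is a terminal alkene, with C2 and C7 forming a vinyl group on C6. In each product, C6 bears that vinyl group, the methylsilyl group, the varied group and one hydrogen.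

The geometries come from the gas phase for both media; at 1.0 kcal/mol or less a gap counts as too close to call; the barriers are given in electronic energy, all of them at B3LYP-D3(BJ)/def2-SVP; the zero of both barriers is the reactant at its lowest located minimum. The barriers in the gas phase are 56.8 kcal/mol for the trimethylsiloxy member and 47.9 kcal/mol for the 4-fluorophenyl member: the 4-fluorophenyl member has the lower barrier, by 8.9 kcal/mol. In a conductor-like polarizable continuum model of acetonitrile one finds a barrier of 55.7 kcal/mol for the trimethylsiloxy member and of 46.8 kcal/mol for the 4-fluorophenyl member; the gap is 8.9 kcal/mol, and the lower barrier is the 4-fluorophenyl member's. The trimethylsiloxy member's barrier moves by -1.1 kcal/mol from the gas phase to the conductor-like model of acetonitrile, the 4-fluorophenyl member's by -1.1 kcal/mol: taken as the 4-fluorophenyl member's barrier less the trimethylsiloxy member's, the gap is -8.9 kcal/mol before the change and after, the same to the tenth. Among 257 counted pairs that 198 reactions of the class form, a barrier's move has a median size of 1.1 kcal/mol, a gap's move one of 0.3 kcal/mol, and eight of ten gaps move by no more than 0.9 kcal/mol; of the 166 pairs whose gap is called in the gas phase, the order in the conductor-like model of acetonitrile is the same in 160, the reverse in none and too close to call in 6; this pair is one of those counted. Turning to a further pair of the class, the gap in the conductor-like model of acetonitrile is estimated as the gap in the gas phase, plus or minus 0.9 kcal/mol in eight cases of ten; a single barrier is another matter: its median move, 1.1 kcal/mol, is at least twice the gap's, 0.3 kcal/mol; none of these numbers says how accurate the continuum model is. Worked on this pair: a move of 0.0 kcal/mol, within the allowance of 0.9 kcal/mol; the pair's order holds: the 4-fluorophenyl member has the lower barrier in the gas phase and in the conductor-like model of acetonitrile.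

How often such an estimate holds was counted on some computed cases of the class; for further cases it may hold less often.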